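Both reactions start from one nitrone, `[CH2:1]=[N+:3]([O-:9])c1ccccc1`, whose phenyl group sits on N3, the atom between the reacting ends C1 and O9. The partners are two terminal alkynes, `C#Cc1ccccn1` and `C#CB(OC)OC`, and they differ in one group. That group is a 2-pyridyl ring in the first and a dimethoxyboryl group in the second. Drawn in full, the 2-pyridyl reaction is `c1ccc([N+:3](=[CH2:1])[O-:9])cc1.c1ccc([C:2]#[CH:7])nc1>>c1ccc([N:3]2[CH2:1][CH:7]=[C:2](c3ccccn3)[O:9]2)cc1` and the dimethoxyboryl reaction is `c1ccc([N+:3](=[CH2:1])[O-:9])cc1.COB(OC)[C:2]#[CH:7]>>COB(OC)[C:2]1=[CH:7][CH2:1][N:3](c2ccccc2)[O:9]1`. In each, C1-C7 and O9-C2 form and close a five-membered ring. The varied group stands directly on C2, an atom of the new bond to O9, while C7 carries hydrogen.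

The forecaster reasoned that the nitrone would act as the electron-rich partner and donate into the empty orbital of the alkyne. It reasoned that the 2-pyridyl ring would pull that orbital down somewhat through conjugation. The forecaster expected the dimethoxyboryl group to be the stronger acceptor through the empty orbital on boron. It thought that the two methoxy groups would temper this effect only in part. The forecaster thought that O9 could also reach toward boron and assist the approach. The forecaster concluded that the dimethoxyboryl member would have the lower barrier by a stated margin.

Here the level is ωB97M-V/def2-TZVP//B3LYP-D3(BJ)/def2-SVP in the gas phase, energies are told in electronic energy and a barrier is measured from the separated molecules, save where something else is named. The blind forecast that the dimethoxyboryl member would have the lower barrier holds: the barrier in electronic energy above the separated molecules at ωB97M-V/def2-TZVP//B3LYP-D3(BJ)/def2-SVP in the gas phase for the dimethoxyboryl member, 5.1 kcal/mol, is lower than that for the 2-pyridyl member, 7.9 kcal/mol. On the size of the gap, the blind forecast of 3.0 kcal/mol for the gap by which the dimethoxyboryl member would lie below the other, both barriers taken in electronic energy above the separated molecules at ωB97M-V/def2-TZVP//B3LYP-D3(BJ)/def2-SVP in the gas phase, came out 0.2 kcal/mol too large, which counts as a hit. Between the two members, the barrier in electronic energy above the separated molecules at ωB97M-V/def2-TZVP//B3LYP-D3(BJ)/def2-SVP in the gas phase of the 2-pyridyl member lies 2.8 kcal/mol above that of the dimethoxyboryl member.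

How far has each forming bond come at the two transition states? By bond order is meant the Wiberg bond order in the IAO basis, by charge the IAO charge, at B3LYP-D3(BJ)/def2-SVP. The transition state is early in both members. The varied group stands on C2, and the pair to inspect is O9-C2 with C1-C7. At the transition state of the 2-pyridyl member, O9-C2 is less advanced than C1-C7, and at the transition state of the dimethoxyboryl member, C1-C7 is further along than O9-C2. At C2 itself, the charge on C2 at the transition state of the 2-pyridyl member, 0.00 e, is more positive than that at the transition state of the dimethoxyboryl member, -0.11 e. On how evenly the two bonds change, the synchronicity at the transition state of the dimethoxyboryl member, 0.64, is smaller than that at the transition state of the 2-pyridyl member, 0.70. The two members are about the same in the mean share of their change in bond order that the two forming bonds have made, the charge on C1, the charge on O9 and the charge on C7, all at the transition state.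

At the product end of the step, the reaction energy in electronic energy between the separate, relaxed molecules of the two sides at ωB97M-V/def2-TZVP//B3LYP-D3(BJ)/def2-SVP in the gas phase for the dimethoxyboryl member, -48.8 kcal/mol, is higher than that for the 2-pyridyl member, -57.0 kcal/mol. For the level that supplied the geometries, the barrier in electronic energy above the separated molecules at B3LYP-D3(BJ)/def2-SVP in the gas phase for the dimethoxyboryl member, -1.8 kcal/mol, is lower than that for the 2-pyridyl member, 1.3 kcal/mol.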